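In `C/[C:7](=[CH:5]/[C:9](c1ccc(F)cc1)=[O:2])[O:1][CH:4]=O>>C[C:7](/[CH:5]=[C:9](/c1ccc(F)cc1)[O:2][CH:4]=O)=[O:1]`, the left-hand molecule carries a formyl group on O1: its carbon, C4, has one hydrogen and a doubly bonded oxygen, and no carbon group at all. O1 sits on C7, which also bears a methyl group and is doubly bonded to C5. C5 has one hydrogen and links to C9, a ketone carbon that holds O2 as its carbonyl oxygen. The other group on C9 is a phenyl ring with fluorine at the para position. Read as a whole, this molecule is the formate ester of the enol form of a diketone, with a methyl end at C7 and an aryl end at C9. The reacting atoms form a chain that runs from O1 through C7, C5 and C9 to O2, with C4 attached at the O1 end. In the reaction the formyl group changes oxygens: O2-C4 forms and O1-C4 breaks. Along the chain, C5-C7 drops to a single bond, C9-C5 rises to a double bond, O2-C9 drops to a single bond and C7-O1 rises to a double bond. The product is an isomer of the reactant: O2 now bears the formyl group, C9 is the enol carbon, and C7 is a ketone carbon.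

31 reactions that we have computed ourselves make up a card (a summary in numbers, counted over reactions of one class) of this reaction's class: each is, as drawn, a 1,5-shift of an acyl group between the two oxygens of an enol ester of a 1,3-dicarbonyl compound; these reactions all start from an enol ester formed at the acetyl group of a 1,3-diketone or the formyl group of a 3-oxoaldehyde with an aryl or hetaryl group on the ketone carbon or on the shifting acyl carbon; each holds 13 to 16 non-hydrogen atoms in all. A barrier counts from the minimum at the reactant end of the path; all energies are electronic, at ωB97M-V/def2-TZVP//B3LYP-D3(BJ)/def2-SVP in the gas phase. The card's barriers have a median of 14.0 kcal/mol; eight of ten lie between 11.5 kcal/mol and 16.0 kcal/mol. For a member left out, the estimate by the others' median lies 1.4 kcal/mol from its calculated barrier on the mean; it comes within two kcal/mol for 55% of the members. The estimate for this reaction is 14.1 kcal/mol: the median of the members beside it. Calculated, this reaction's barrier is 11.6 kcal/mol. That lies at the lower edge of the span of the card's middle eight tenths, within 0.1 kcal/mol of that end. The estimate stands 2.5 kcal/mol too high, which is larger than the 1.4 kcal/mol that the card errs by on the mean. At the saddle point, O2-C4 spans 1.67 Å to 1.75 Å over the card's middle eight tenths, is estimated at 1.73 Å and calculated at 1.67 Å; O1-C4 spans 1.68 Å to 1.76 Å over the card's middle eight tenths, is estimated at 1.73 Å and calculated at 1.68 Å.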